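The forecaster thought of electronic pairing on seeing `O=C1CC[N+:4](=[CH2:6])[N-:1]1.C[C:7]#[C:9]C=O>>C[C:7]1=[C:9](C=O)[CH2:6][N:4]2CCC(=O)[N:1]21`. As drawn, from left to right, this step is a 1,3-dipolar cycloaddition of an azomethine imine to an alkyne. Partner A is `[CH2:6]=[N+:4]1CCC(=O)[N-:1]1`, which bears N1, N4 and C6, and partner B is `C[C:7]#[C:9]C=O`, which bears C7 and C9.

Let us stay with the drawing for a moment. In partner A, N4 carries the positive charge and is double bonded to the methylene carbon C6, and N1 carries the negative charge and is bonded to the ring carbonyl carbon. In partner B, C7 carries the methyl group and C9 carries the aldehyde group. Two bonds form, C6-C9 and N1-C7, while C6-N4 drops to a single bond and C9-C7 drops to a double bond.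

The forecaster mistook C6 for the nucleophilic end of the dipole, which in an azomethine imine is the end nitrogen, here N1. It reasoned that C7 would be the most electrophilic alkyne carbon and C9 the less electrophilic one. From its mistaken view of C6, the forecaster judged this pairing to be the poorer one; it reasoned that C6 would attack the less electrophilic carbon and that N1 would bring a lone pair delocalised into the ring carbonyl to the more electrophilic one. The forecaster concluded that the barrier would stand above that of what it took to be the matched pairing, with no help from the methyl group. The forecaster argued that the polarised C7 should pull N1 in, so N1-C7 should be the shorter of the two forming bonds at the saddle point and C6-C9 the longer. The forecaster pictured an alkyne only partly bent and a dipole only partly pyramidalised at that point; it concluded that the transition state would be central.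

Now we leave the structures and turn to the climb. What follows is electronic energy at ωB97M-V/def2-TZVP on geometries from B3LYP-D3(BJ)/def2-SVP in the gas phase, with each barrier counted from the complex of the two partners, wherever nothing else is named. The calculation gives a 16.6 kcal/mol barrier at ωB97M-V/def2-TZVP//B3LYP-D3(BJ)/def2-SVP in the gas phase, in electronic energy, above the complex of the two partners. The blind forecast of 21.0 kcal/mol for the barrier in electronic energy above the complex of the two partners at ωB97M-V/def2-TZVP//B3LYP-D3(BJ)/def2-SVP in the gas phase lies 4.4 kcal/mol over the calculated value.

Next we look at the geometry of the saddle point. It carries a single imaginary frequency of 341i cm-1, and there we find C6-C9 at 2.12 Å at the transition state. The forecast of 2.30 Å for C6-C9 is 0.18 Å longer than the calculated value. The other forming bond comes in with N1-C7 at 2.39 Å. The forecast of 2.15 Å for N1-C7 is 0.24 Å shorter than the calculated value. For scale, the path closes on C6-C9 at 1.52 Å at the product end of the path and N1-C7 at 1.38 Å.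

What does it cost to bring the two partners into shape? The electronic distortion energy of partner A at B3LYP-D3(BJ)/def2-SVP in the gas phase, 11.4 kcal/mol, and that of partner B, 10.6 kcal/mol, are about the same. Against that cost stands an electronic interaction energy of -22.8 kcal/mol between the two distorted partners at the transition state at B3LYP-D3(BJ)/def2-SVP in the gas phase. On the orbitals, the gap from the HOMO of partner B to the LUMO of partner A at B3LYP-D3(BJ)/def2-SVP, 5.7 eV, is larger than the gap from the HOMO of partner A to the LUMO of partner B at B3LYP-D3(BJ)/def2-SVP, 4.4 eV. The step as a whole comes to a reaction energy of -54.8 kcal/mol at ωB97M-V/def2-TZVP//B3LYP-D3(BJ)/def2-SVP in the gas phase, in electronic energy, between the minima at the two ends of the path.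

How far has charge moved, and how far have the bonds come? The bond orders are of Wiberg's kind, in the IAO basis and the charges are IAO charges, at B3LYP-D3(BJ)/def2-SVP. Partner A has given up 0.04 e of charge at the transition state, and partner B has taken up 0.04 e of charge at the transition state. The bond order of C6-C9 at the transition state, 0.35, is larger than that of N1-C7, 0.22. Inside the partners we find a C6-N4 bond order of 1.40 at the transition state and a C9-C7 bond order of 2.33. C6-C9 has covered 35% of the way to its product bond order, and N1-C7 has covered 19% of the way to its product bond order. On average the two forming bonds stand at 27% of their change in bond order. Along the path C6-C9 changes before N1-C7, and along the path the bonds change in one stage. The blind forecast that the transition state would be central does not hold: this is an early transition state.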